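With two ends of one dipole open to the same carbon, how high is the barrier to each?

Before any energy, the structures have to be on the table. The dipole is `FC(F)[C:1]#[N+:2][S-:4]`: C1 carries the difluoromethyl group and is bound to N2, N2 bears a formal positive charge and is bound to S4, and S4 bears a formal negative charge. Its partner is `C[C:8](C)=[N:9]CC#N`, where C8 carries two methyl groups and a double bond to N9, and N9 carries the cyanomethyl group. The two ends of the dipole can meet the two atoms of that double bond in two ways.

On the carbon to dipole sulfur path, drawn as `FC(F)[C:1]#[N+:2][S-:4].C[C:8](C)=[N:9]CC#N>>C[C:8]1(C)[S:4][N:2]=[C:1](C(F)F)[N:9]1CC#N`, C1-N9 and S4-C8 form, and the product is `CC1(C)SN=C(C(F)F)N1CC#N`. The other pairing comes next. The carbon to dipole carbon path: this way round is one of two ways in which these two partners could add; calculation alone does not settle which way such partners take in an experiment. Drawn as `FC(F)[C:1]#[N+:2][S-:4].C[C:8](C)=[N:9]CC#N>>C[C:8]1(C)[C:1](C(F)F)=[N:2][S:4][N:9]1CC#N`, it forms C1-C8 and S4-N9 and ends in `C[C:8]1(C)[C:1](C(F)F)=[N:2][S:4][N:9]1CC#N`. In both products N2 stands between C1 and S4, and C8 stays bound to N9.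

What stays open needs a convention for what is counted. Charges are IAO charges and bond orders are Wiberg bond orders in the IAO basis, at B3LYP-D3(BJ)/def2-SVP. N9-C8 drops to a single bond and C1-N2 from a triple to a double bond in both drawn products. Four questions follow from the fork. How far have the forming bonds come at each transition state? How evenly does each pair of bonds form? How high is each barrier? What charges do the ends of the dipole carry on the way?

Where on the path do the two transition states stand? The transition state is early in both paths. That places them only roughly, so the bonds themselves have to be looked at, beginning with the carbon to dipole sulfur path. On average the two forming bonds stand at 20% of their change in bond order at the transition state of the carbon to dipole sulfur path. Does that average hide an uneven pair? At the transition state of the carbon to dipole sulfur path, S4-C8 is less advanced than C1-N9. Now the carbon to dipole carbon path, with its own forming pair. On average the two forming bonds stand at 34% of their change in bond order at the transition state of the carbon to dipole carbon path.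

Progress along a bond is one thing and height is another. Energies come next, and the level here is ωB97M-V/def2-TZVP//B3LYP-D3(BJ)/def2-SVP in the gas phase and the kind of energy electronic energy, save where another is named; a barrier is measured from the separated molecules. How high are the two barriers? Going from the carbon to dipole sulfur path to the carbon to dipole carbon path raises the barrier in electronic energy above the separated molecules at ωB97M-V/def2-TZVP//B3LYP-D3(BJ)/def2-SVP in the gas phase by 12.8 kcal/mol, from 0.5 kcal/mol to 13.3 kcal/mol. With both heights in hand, the carbon to dipole sulfur path is favoured over the carbon to dipole carbon path, of the paths computed.

A careful reader now wants to see what else separates the two paths, one question at a time. What of the two products? The reaction energy in electronic energy between the separate, relaxed molecules of the two sides at ωB97M-V/def2-TZVP//B3LYP-D3(BJ)/def2-SVP in the gas phase on the carbon to dipole carbon path, -42.6 kcal/mol, is higher than that on the carbon to dipole sulfur path, -53.3 kcal/mol. How evenly is each pair of bonds made at its transition state? The synchronicity at the transition state of the carbon to dipole carbon path, 0.90, is larger than that at the transition state of the carbon to dipole sulfur path, 0.54. What does the sulfur end of the dipole carry there? The charge on S4 at the transition state of the carbon to dipole sulfur path, -0.10 e, is more negative than that at the transition state of the carbon to dipole carbon path, 0.20 e. And the carbon end? The charge on C1 at the transition state of the carbon to dipole carbon path, 0.02 e, is more negative than that at the transition state of the carbon to dipole sulfur path, 0.08 e.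

One check on the method remains: what do the energies from the method of the geometries give? The barrier in electronic energy above the separated molecules at B3LYP-D3(BJ)/def2-SVP in the gas phase on the carbon to dipole carbon path, 7.0 kcal/mol, is higher than that on the carbon to dipole sulfur path, -6.3 kcal/mol.

Does the mean share of bond change at the transition state go along with the barrier here?

In this pair the lower barrier in electronic energy above the separated molecules at ωB97M-V/def2-TZVP//B3LYP-D3(BJ)/def2-SVP in the gas phase goes with the smaller mean share of their change in bond order that the two forming bonds have made at the transition state.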